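Before any energy comes up, look at where the groups sit. One partner is the same in all four members: `C/[CH:5]=[N+:2](/C)[O-:1]`. Its C5 carries a methyl group and a hydrogen, its N2 carries a methyl group, and O1 is the negatively charged oxygen on the positively charged nitrogen. The other partner, in the trifluoromethyl member, is `FC(F)(F)[C:9]1=[CH:3]CCC1`. You see a five-membered ring with a double bond between C3 and C9. C3 carries a hydrogen. C9 carries no hydrogen; it carries the trifluoromethyl group.

What happens to these two molecules? Here is the whole change as drawn: `C/[CH:5]=[N+:2](/C)[O-:1].FC(F)(F)[C:9]1=[CH:3]CCC1>>C[C@H:5]1[N:2](C)[O:1][C@:9]2(C(F)(F)F)CCC[C@H:3]12`. Two bonds form, C5-C3 and O1-C9. C5-N2 drops to a single bond, and C3-C9 drops to a single bond. Trace the new ring with your finger: O1, N2, C5, C3, C9 and back to O1. That ring holds five atoms, and it shares one edge with the old five-membered ring. In the product, C9 is bonded to O1, to C3, to a ring carbon and to its group.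

What changes from member to member? The group on C9, and nothing else. That group sits directly on a reacting atom, the carbon that bonds to O1, and C3 next door keeps its hydrogen throughout. Beside the trifluoromethyl case you have the difluoromethyl member, `FC(F)[C:9]1=[CH:3]CCC1`, the trifluoroacetyl member, `O=C([C:9]1=[CH:3]CCC1)C(F)(F)F`, and the nitro member, `O=[N+]([O-])[C:9]1=[CH:3]CCC1`. Sort them by the atom bonded to C9. In the trifluoromethyl and difluoromethyl members it is a saturated carbon bearing fluorines, three in one case and two in the other. In the trifluoroacetyl member it is a carbonyl carbon, which itself carries a trifluoromethyl group. In the nitro member it is a positively charged nitrogen bearing two oxygens.

What would you forecast from the drawings alone? The forecaster reasoned that the nitrone would act as the electron-rich partner and the alkene as the electron-poor one. It reasoned that the barrier should fall as the group on C9 lowered the empty orbital of the alkene. A larger group on C9 should add a secondary penalty. The forecaster judged nitro the strongest acceptor and compact as well. The forecaster expected that the nitro member would have the lowest barrier. The forecaster thought that the trifluoroacetyl group would also be conjugated with the double bond and nearly as activating. It judged that this member would come second, because its group should be larger at C9. The forecaster reasoned that the trifluoromethyl and difluoromethyl groups could withdraw by induction alone and would activate the alkene far less. It thought that the extra fluorine would make trifluoromethyl the stronger acceptor of the two. The forecaster expected that the difluoromethyl member would have the highest barrier.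

Now for the energies: unless something else is named, an energy here is an electronic energy at ωB97M-V/def2-TZVP on geometries from B3LYP-D3(BJ)/def2-SVP in the gas phase and a barrier is counted from the separated molecules. As to the sequence of barriers, the blind forecast that the barriers would rise in the order the nitro member, the trifluoroacetyl member, the trifluoromethyl member and the difluoromethyl member holds as far as the calculation tells them apart: in rising order of the barrier in electronic energy above the separated molecules at ωB97M-V/def2-TZVP//B3LYP-D3(BJ)/def2-SVP in the gas phase: the nitro member, 14.4 kcal/mol, and the trifluoroacetyl member, 15.3 kcal/mol, about the same; the difluoromethyl member, 16.8 kcal/mol, and the trifluoromethyl member, 17.6 kcal/mol, about the same. The spread across the series comes out as a range of 3.2 kcal/mol between the lowest and the highest value of the barrier in electronic energy above the separated molecules at ωB97M-V/def2-TZVP//B3LYP-D3(BJ)/def2-SVP in the gas phase in the series. Beside it stands a range of 3.8 kcal/mol between the lowest and the highest value of the barrier in electronic energy above the separated molecules at B3LYP-D3(BJ)/def2-SVP in the gas phase in the series.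

What else changes from member to member? Take one quantity at a time, beginning with the energy of the whole reaction. In rising order of the reaction energy in electronic energy between the separate, relaxed molecules of the two sides at ωB97M-V/def2-TZVP//B3LYP-D3(BJ)/def2-SVP in the gas phase: the nitro member, -40.4 kcal/mol; the trifluoromethyl member, -37.2 kcal/mol, and the difluoromethyl member, -36.9 kcal/mol, about the same; the trifluoroacetyl member, -32.1 kcal/mol. Does the reaction energy go along with the barrier here? Among the four members, in two of the four pairs that differ in both, the lower barrier in electronic energy above the separated molecules at ωB97M-V/def2-TZVP//B3LYP-D3(BJ)/def2-SVP in the gas phase goes with the lower reaction energy between the separate, relaxed molecules of the two sides, in the other two with the higher: the two do not go one way together.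

Now look at the top of the climb itself, and ask how far the new bonds have come there. The bond orders are of Wiberg's kind, in the IAO basis and the charges are IAO charges, at B3LYP-D3(BJ)/def2-SVP. The transition state is early in all four members. For the two groups with fluorines on the carbon bonded to C9, the two forming bonds have made 40% of their change in bond order on average at the transition state of the trifluoromethyl member, and the two forming bonds have made 39% of their change in bond order on average at the transition state of the difluoromethyl member. For the other two, the two forming bonds have made 38% of their change in bond order on average at the transition state of the trifluoroacetyl member, and the two forming bonds have made 38% of their change in bond order on average at the transition state of the nitro member. How evenly do the two new bonds change? In rising order of the synchronicity at the transition state: the trifluoroacetyl member, 0.65; the nitro member, 0.72; the difluoromethyl member, 0.89, and the trifluoromethyl member, 0.89, about the same. Two members have a particular feature here: at the transition state of the nitro member, O1-C9 is less advanced than C5-C3, and at the transition state of the trifluoroacetyl member, C5-C3 is further along than O1-C9.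

Next comes the charge on C9, the carbon that bears the varied group. In rising order of the charge on C9 at the transition state: the trifluoroacetyl member, -0.04 e; the trifluoromethyl member, 0.00 e; the difluoromethyl member, 0.03 e; the nitro member, 0.07 e. Does the charge on C9 go along with the barrier here? Among the four members, in two of the four pairs that differ in both, the lower barrier in electronic energy above the separated molecules at ωB97M-V/def2-TZVP//B3LYP-D3(BJ)/def2-SVP in the gas phase goes with the more negative charge on C9 at the transition state, in the other two with the more positive: the two do not go one way together.

Turn now to O1, the atom that bonds to C9. In rising order of the charge on O1 at the transition state: the difluoromethyl member, -0.45 e; the trifluoromethyl member, -0.42 e, and the trifluoroacetyl member, -0.41 e, and the nitro member, -0.40 e, about the same.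

One distance is still open, that of the carbon-carbon bond that closes between C5 and C3. In rising order of the length of C5-C3 at the transition state: the trifluoroacetyl member, 1.99 Å; the nitro member, 2.05 Å; the trifluoromethyl member, 2.13 Å, and the difluoromethyl member, 2.14 Å, about the same. Does the C5-C3 distance at the transition state go along with the barrier here? Among the four members, in every pair that differs in both, the lower barrier in electronic energy above the separated molecules at ωB97M-V/def2-TZVP//B3LYP-D3(BJ)/def2-SVP in the gas phase goes with the shorter C5-C3 distance at the transition state.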